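Bonds to make, read off `C/[N+:2]([CH2-:4])=[CH:1]/[C:8](C)=O.C[CH:6]=[CH2:5]>>C[N:2]1[CH2:4][CH2:5][C@H:6](C)[C@H:1]1[C:8](C)=O`: C1-C6 and C4-C5, with none to break outright. As drawn, from left to right, this step is a 1,3-dipolar cycloaddition of an azomethine ylide to an alkene.

Left side, then. The ylide `[CH2-:4]/[N+:2](C)=[CH:1]\[C:8](C)=O` is a chain of three atoms, C1, N2 and C4. N2 carries a methyl group and the formal positive charge, while C4 is a methylene end with the formal negative charge. C1 carries one hydrogen and an acetyl group, attached through its carbonyl carbon C8. The alkene `[CH2:5]=[CH:6]C` is propene: C5 is its methylene end, and C6 carries one hydrogen and a methyl group.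

Right side: `C[C:8](=O)[C@@H:1]1[C@@H:6](C)[CH2:5][CH2:4][N:2]1C` is a neutral pyrrolidine, a five-membered ring of N2, C4, C5, C6 and C1. C6-C5 drops to a single bond. The double bond between C1 and N2 on the left is drawn single on the right, and both formal charges are gone. No atom leaves either partner. C1 and C6 are now ring neighbours, one with the acetyl group and the other with the methyl group, and the product is drawn with a defined configuration at each of the two.

Each reaction energy is taken between the separate, relaxed molecules of the two sides; electronic energies in the gas phase are used throughout; the two levels differ in how the energy is computed, not in the structures: the geometries are those of B3LYP-D3(BJ)/def2-SVP. For this step the calculation gives a reaction energy of -51.2 kcal/mol at B3LYP-D3(BJ)/def2-SVP and of -57.3 kcal/mol at ωB97M-V/def2-TZVP, a shift of -6.1 kcal/mol. In this class, with 449 steps counted, the median shift is -6.9 kcal/mol and eight of ten fall between -8.5 kcal/mol and -5.0 kcal/mol; this step, one of those counted, lies inside that span. For a further step in this class, the reaction energy at ωB97M-V/def2-TZVP is estimated as the one at B3LYP-D3(BJ)/def2-SVP less 6.9 kcal/mol, allowing 1.9 kcal/mol, as far as that span reaches from the median; such a margin covers the move from one level to the other and says nothing of the error left at the second. On this step: -51.2 kcal/mol less 6.9 kcal/mol gives -58.1 kcal/mol; the value computed at ωB97M-V/def2-TZVP is -57.3 kcal/mol, 0.8 kcal/mol away, inside the margin.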